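How far along its path does the saddle point of the step `N#Cc1cccc(/[CH:3]=[CH:2]\[CH2:6][SiH3:8])c1>>N#Cc1cccc([C@H:3]([CH:2]=[CH2:6])[SiH3:8])c1` lie, and where does this step stand among the steps of its class?

Si8-C3 has to form and Si8-C6 has to break. One bond forms and one breaks, and both are at Si8, which is bonded to C6 in the reactant `N#Cc1cccc(/[CH:3]=[CH:2]\[CH2:6][SiH3:8])c1` and to C3 in the product `N#Cc1cccc([C@H:3]([CH:2]=[CH2:6])[SiH3:8])c1`. The step drawn here, read from left to right, is a 1,3-silyl shift of an allylsilane.

The two structures are isomers, and the reacting atoms are the silicon atom and a chain of three carbons: C3, C2 and C6. In the reactant, C3 and C2 are joined by a double bond, and C6 is a methylene carbon joined to C2 by a single bond. Si8 bears three hydrogens, and its one bond to carbon is the bond to C6. C3 carries one hydrogen and the aryl ring, C2 carries one hydrogen, and C6 carries two hydrogens besides Si8. The double bond is drawn cis, with the aryl ring and C6 on the same side.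

The aryl ring is the one substituent on the chain apart from the silyl group. It stands on C3, the carbon that receives Si8, and its point of attachment is meta to the ring carbon that bears the cyano group. C2 and C6 carry hydrogen and no other substituent. No bond of the ring or of the cyano group changes in this step.

On the way to the product, C2-C3 drops to a single bond and C6-C2 rises to a double bond. C6 becomes the methylene end of a vinyl group, with its two hydrogens and no bond to silicon. In the product, C3 bears four different groups: hydrogen, the aryl ring, Si8 and C2. C3 is therefore a stereocentre, and it is drawn as one configuration. The double bond of the reactant is attached directly to the aryl ring, whereas the double bond of the product is separated from that ring by C3.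

Counted from the minimum at the reactant end of the path, the energies are electronic, at B3LYP-D3(BJ)/def2-SVP in the gas phase; how far a bond has come is measured by the share made of its change in Wiberg bond order from end to end of the path. The barrier comes to 46.9 kcal/mol, the reaction energy to +4.1 kcal/mol. The saddle point has Si8-C3 at 2.40 Å (bond order 0.21) and Si8-C6 at 2.42 Å (bond order 0.21). 49%: so far, on the mean, the two forming and breaking bonds have come at the saddle point; over 45 steps of the class, computed alike, the median is 52%, and the middle eight tenths run from 50% to 54%: this step lies at the lower edge of that span, within a point of its end. Of these steps the half with a reaction energy of +4.2 kcal/mol or under has its saddle points at a median of 51%, the other half at 53%: in this class the bonds have come less far at the saddle points of the less uphill steps; this step is of the less uphill half. Three classes computed alike, in the order of their median reaction energies, each with that median and with the median of how far the bonds have come at its saddle points: an intramolecular Diels-Alder reaction, 333 steps: -36.3 kcal/mol, 35%; a [3,3]-sigmatropic rearrangement of an allylic cyanate or thiocyanate to an isocyanate or isothiocyanate, 162 steps: -29.8 kcal/mol, 38%; this step's class, 45 steps: +4.2 kcal/mol, 52%. Of every 100 steps of this step's class 0 have the bond in Si8-C3's place further along at the saddle point, 100 the one in Si8-C6's place, and in 0 the two are level or no call can be made; in this step Si8-C6 is the further along. Eight of ten or more of the steps of this step's class keep within 2 points of its median; allow for as much on a next step of the class; less far the less uphill that next step is.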